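`C=CC[N:4]=[N+:9]=[N-:3].C/[CH:1]=[CH:7]\[N+](=O)[O-]`

Read the drawing first. The azide's substituted nitrogen N4 carries an allyl group, N9 sits in the middle, and N3 is the bare end of the chain. On the alkene, C7 bears the nitro group and C1 bears a methyl group, with a double bond between them. The step as drawn: `C=CC[N:4]=[N+:9]=[N-:3].C/[CH:1]=[CH:7]\[N+](=O)[O-]>>C=CC[N:4]1[N:9]=[N:3][C@@H:7]([N+](=O)[O-])[C@H:1]1C`. As drawn, from left to right, this step is a 1,3-dipolar cycloaddition of an azide to an alkene. N4-C1 and N3-C7 are the two new bonds, and C1-C7 and N4-N9 each drop to a single bond. The product holds a five-membered ring of three nitrogens and two carbons.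

Now the forecast, made from the structures alone. The forecaster reasoned that the azide was a weak dipole and that the barrier should be relatively high for a dipolar addition. It thought the nitro group would narrow the gap considerably and bring the barrier down. For the overall energy, the forecaster reasoned that two pi bonds would become two sigma bonds, so the product should lie below the reactants. The forecaster expected the lost conjugation between the nitro group and the alkene to temper that gain.

So how high is the saddle point? What follows is electronic energy at ωB97M-V/def2-TZVP on geometries from B3LYP-D3(BJ)/def2-SVP in the gas phase, with each barrier counted from the separated molecules, wherever nothing else is named. The calculation puts it at a barrier of 16.3 kcal/mol at ωB97M-V/def2-TZVP//B3LYP-D3(BJ)/def2-SVP in the gas phase, in electronic energy, above the separated molecules. The blind forecast of 16.0 kcal/mol for the barrier in electronic energy above the separated molecules at ωB97M-V/def2-TZVP//B3LYP-D3(BJ)/def2-SVP in the gas phase came out 0.3 kcal/mol too low, which counts as a hit.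

Note to self: keep the kinds of energy apart. Next comes a barrier of 17.8 kcal/mol at ωB97M-V/def2-TZVP//B3LYP-D3(BJ)/def2-SVP in the gas phase, in electronic energy with zero-point energy, above the separated molecules. Enthalpy gives a barrier of 17.0 kcal/mol at ωB97M-V/def2-TZVP//B3LYP-D3(BJ)/def2-SVP in the gas phase, in enthalpy, above the separated molecules. Free energy brings a barrier of 32.1 kcal/mol at ωB97M-V/def2-TZVP//B3LYP-D3(BJ)/def2-SVP in the gas phase, in free energy (harmonic, 1 atm), above the separated molecules. Treating the low modes after Grimme gives a barrier of 31.9 kcal/mol at ωB97M-V/def2-TZVP//B3LYP-D3(BJ)/def2-SVP in the gas phase, in free energy (low modes after Grimme, 1 atm), above the separated molecules.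

The standard state says at which pressure or concentration the molecules are counted: a free energy meant for dissolved species refers to a fixed molar concentration, and the gas convention refers to a fixed pressure. Switching the convention gives a barrier of 30.2 kcal/mol at ωB97M-V/def2-TZVP//B3LYP-D3(BJ)/def2-SVP in the gas phase, in free energy (harmonic, 1 M), above the separated molecules. With the Grimme treatment as well, the saddle point shows a barrier of 30.0 kcal/mol at ωB97M-V/def2-TZVP//B3LYP-D3(BJ)/def2-SVP in the gas phase, in free energy (low modes after Grimme, 1 M), above the separated molecules.

Then the starting point. The other zero is the complex of the two partners, the minimum at the reactant end of the path. Moved there, the saddle point shows a barrier of 20.7 kcal/mol at ωB97M-V/def2-TZVP//B3LYP-D3(BJ)/def2-SVP in the gas phase, in electronic energy, above the complex of the two partners. Harmonic free energy from that zero gives a barrier of 24.7 kcal/mol at ωB97M-V/def2-TZVP//B3LYP-D3(BJ)/def2-SVP in the gas phase, in free energy (harmonic, 1 atm), above the complex of the two partners. The Grimme version reads as a barrier of 23.2 kcal/mol at ωB97M-V/def2-TZVP//B3LYP-D3(BJ)/def2-SVP in the gas phase, in free energy (low modes after Grimme, 1 atm), above the complex of the two partners. Counted from the complex of the two partners the barrier in electronic energy at B3LYP-D3(BJ)/def2-SVP in the gas phase is 7.0 kcal/mol higher than counted from the separated molecules. One caution: in a basis of this size each partner borrows the other's basis functions once the two are close, which lowers the complex and the transition state by a few kcal/mol against the separated molecules (basis-set superposition).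

Last, where the step leads. The path closes with a reaction energy of -21.4 kcal/mol at B3LYP-D3(BJ)/def2-SVP in the gas phase, in electronic energy, between the minima at the two ends of the path. The better basis gives a reaction energy of -26.3 kcal/mol at ωB97M-V/def2-TZVP//B3LYP-D3(BJ)/def2-SVP in the gas phase, in electronic energy, between the minima at the two ends of the path. The relaxed molecules show a reaction energy of -30.7 kcal/mol at ωB97M-V/def2-TZVP//B3LYP-D3(BJ)/def2-SVP in the gas phase, in electronic energy, between the separate, relaxed molecules of the two sides. The blind forecast of -30.0 kcal/mol for the reaction energy in electronic energy between the separate, relaxed molecules of the two sides at ωB97M-V/def2-TZVP//B3LYP-D3(BJ)/def2-SVP in the gas phase came out 0.7 kcal/mol too high, which counts as a hit.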